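`[H]/N=C(\N)[N:4](C)[O:8][CH2:5]N`

In this rearrangement two bonds change: C5-N4 forms and C5-O8 breaks. Which other reactions change the same two bonds, and what do their barriers say about this one before its own path is examined?

The case comes first, as drawn. The reactant `[H]/N=C(\N)[N:4](C)[O:8][CH2:5]N` carries on N4 a methyl group, the carbon of an amidine unit and the oxygen O8; O8 in turn is bonded to the methylene carbon C5, which bears an amino group. In the product `[H]/N=C(\N)[N+:4](C)([O-:8])[CH2:5]N` the methylene carbon has left the oxygen and is attached to N4, which now has four substituents and a formal positive charge, while O8 remains on N4 with a formal negative charge. The bond between N4 and O8 is drawn on both sides of the equation, so the migrating carbon, the nitrogen and the oxygen form a ring of three atoms at the transition state.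

What do the members share?

What makes these reactions one class: C5-N4 forms, and C5-O8 breaks; one reactant molecule; the RGD1 data set, computed anew at B3LYP-D3(BJ)/def2-SVP. Nothing else is shared by rule. The numbers of the class are counted over the 32 reactions of this class from the RGD1 data set that we have computed anew, each with a path of our own that joins its two ends.

Geometry is the natural place to begin the comparison. How stretched is the breaking bond at the saddle points of the class? The collected structures give a median C5-O8 length of 1.76 Å at the transition states of the class, bracketed by a 10th-percentile C5-O8 length of 1.65 Å and a 90th-percentile C5-O8 length of 2.04 Å. For the forming bond the available figure is a 10th-percentile C5-N4 length of 1.55 Å. Carried over to the present case, the class card's estimate of 1.61 Å for C5-N4 at the transition state, made without this reaction, came out 0.59 Å too short, and the class card's estimate of 1.71 Å for C5-O8 at the transition state, made without this reaction, came out 0.45 Å too short. The optimised saddle point of this reaction itself has lengths of 2.20 Å for C5-N4 and 2.16 Å for C5-O8 at the transition state.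

Which of the two changes has come further there? For that question the bond orders are of Wiberg's kind, in the IAO basis, at B3LYP-D3(BJ)/def2-SVP. By this measure, at the transition state, C5-N4 is less advanced than C5-O8, and along the path the transition state is central.

The energies can now be taken up, and a convention is needed for them: energies are given in electronic energy at ωB97M-V/def2-TZVP//B3LYP-D3(BJ)/def2-SVP in the gas phase, unless something else is named, and a barrier is counted from the minimum at the reactant end of the path. The anchor for the barrier is a median barrier of the class of 52.5 kcal/mol in electronic energy above the minimum at the reactant end of the path. The upper part of the distribution is marked by a 90th-percentile barrier of the class of 74.7 kcal/mol. The median is a statistic and is not this reaction's barrier. What is drawn from it for the present reaction is an estimate, which is a different thing from a calculation of that reaction. How close did it come? For this case, the class card's estimate of 52.5 kcal/mol for the barrier in electronic energy above the minimum at the reactant end of the path at ωB97M-V/def2-TZVP//B3LYP-D3(BJ)/def2-SVP in the gas phase, made without this reaction, came out 5.6 kcal/mol too low. The yardstick for judging such a miss is a mean absolute error of 7.2 kcal/mol for the card's own estimate of the barrier in electronic energy (the median of the other members), each member left out in turn. The path traced for the reaction itself gives a barrier of 58.1 kcal/mol in electronic energy above the minimum at the reactant end of the path at ωB97M-V/def2-TZVP//B3LYP-D3(BJ)/def2-SVP in the gas phase. Between the amidine-bearing reactant and its charge-separated product the same path shows a reaction energy of 13.0 kcal/mol in electronic energy between the minima at the two ends of the path at ωB97M-V/def2-TZVP//B3LYP-D3(BJ)/def2-SVP in the gas phase.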